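`C/C(CC#N)=[C:3]1\[CH2:9][C:5](=O)[O:4]1>>CC(CC#N)=[C:3]=[CH2:9].O=[C:5]=[O:4]`

`C/C(c1ccccn1)=[C:3]1\[CH2:9][C:5](=O)[O:4]1>>CC(c1ccccn1)=[C:3]=[CH2:9].O=[C:5]=[O:4]`

As drawn, from left to right, either reaction is a loss of carbon dioxide from a 4-alkylidene beta-lactone to an allene.

One group differs between the two structures: the cyanomethyl member carries a cyanomethyl group where the 2-pyridyl member carries a 2-pyridyl group. Everything else in the two reactants is drawn alike. Each reactant is a four-membered lactone ring with a carbon-carbon double bond leaving the ring. Note to self on the labels: C3 is the ring carbon bonded to C9, a methylene, and to O4, the ring oxygen; C5 is the carbonyl carbon, bonded to C9 and O4. Outside the ring, C3 is double-bonded to an unlabelled carbon that carries a methyl group and the changed group. In both members two bonds break, C9-C5 and O4-C3. C9-C3 rises to a double bond, and C5-O4 rises to a double bond in the same step. The changed group sits on the unlabelled carbon, next to C3, and none of its own bonds is among those that break. In the cyanomethyl member a methylene stands between that carbon and the cyano group. In the 2-pyridyl member that carbon is bonded directly to the ring carbon next to the ring nitrogen. Each member gives carbon dioxide, built from C5, O4 and the carbonyl oxygen, and an allene with C3 as its middle carbon and C9 as its methylene end.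

Every barrier below is an electronic energy in the gas phase; which barrier is the lower is said only for gaps over 1.0 kcal/mol; no structure is optimised anew for either level: the geometries are those of B3LYP-D3(BJ)/def2-SVP; the two barriers have the same kind of zero: the reactant at its lowest located minimum.

For the cyanomethyl member the barrier at B3LYP-D3(BJ)/def2-SVP is 47.1 kcal/mol, for the 2-pyridyl member it is 47.8 kcal/mol; with 0.7 kcal/mol between the two, the barriers are too close to call.

At ωB97M-V/def2-TZVP one finds a barrier of 51.0 kcal/mol for the cyanomethyl member and of 52.1 kcal/mol for the 2-pyridyl member: the cyanomethyl member has the lower barrier, by 1.1 kcal/mol.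

With the change of level the cyanomethyl member's barrier moves by +3.9 kcal/mol and the 2-pyridyl member's by +4.3 kcal/mol; the 2-pyridyl member's barrier less the cyanomethyl member's makes a gap of +0.7 kcal/mol before the change and of +1.1 kcal/mol after, a move of 0.4 kcal/mol.

With 48 pairs of 48 reactions of this class counted, 3.9 kcal/mol is the median size of a barrier's move and 0.3 kcal/mol that of a gap's; eight of ten gaps move by 0.5 kcal/mol or less; the order that is called at B3LYP-D3(BJ)/def2-SVP, in 35 pairs, stands at ωB97M-V/def2-TZVP in 32, is turned round in none and is too close to call in 3; the count takes in this pair too.

As for a further pair of this class, take the gap at B3LYP-D3(BJ)/def2-SVP as the estimate of the gap at ωB97M-V/def2-TZVP, usually to within 0.5 kcal/mol; the barriers themselves move at least twice as far: 3.9 kcal/mol in the median against 0.3 kcal/mol; these numbers leave aside how near either level comes to the truth.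

The gap of this pair moves by 0.4 kcal/mol, which lies within the 0.5 kcal/mol that covers eight cases of ten; too close to call at B3LYP-D3(BJ)/def2-SVP, the pair's order is called at ωB97M-V/def2-TZVP: the cyanomethyl member has the lower barrier.

How often such an estimate holds was counted on some computed cases of the class; for further cases it may hold less often.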